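`COC[C@H:4](C)[C:2](=O)[N:7]=[N+:6]=[N-:9]>>COC[C@H:4](C)[N:7]=[C:2]=O.[N:6]#[N:9]`

`CC(C)O[C@H:4](C)[C:2](=O)[N:7]=[N+:6]=[N-:9]>>CC(C)O[C@H:4](C)[N:7]=[C:2]=O.[N:6]#[N:9]`

The two reactions drawn here belong to one class: read from left to right, each is a Curtius rearrangement.

The single change between the two structures is the group on C4: the methoxymethyl member carries a methoxymethyl group there, and the isopropoxy member carries an isopropoxy group. The atom bonded to C4 from that group is a methylene carbon in the methoxymethyl member and an ether oxygen in the isopropoxy member. Each reactant is an acyl azide. In both, C4 also bears a hydrogen and a methyl group and is bonded to the carbonyl carbon C2. C2 is bonded in turn to N7, the start of the azide chain N7, N6, N9, with a formal positive charge on N6 and a formal negative charge on N9. In both reactions, C4-N7 forms, C4-C2 breaks and N7-N6 breaks. C2-N7 rises to a double bond, and N6-N9 becomes a triple bond. The changed group therefore stands directly on a reacting atom, the one whose bonding partner passes from C2 to N7. The products of each reaction are an isocyanate, with the chain running from C4 through N7 and C2 to the carbonyl oxygen, and dinitrogen, made of N6 and N9.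

One set of geometries, from the gas phase, serves both media; no lower barrier is named where the two lie within 1.0 kcal/mol; the numbers compared are electronic energies at B3LYP-D3(BJ)/def2-SVP; both members' barriers are counted from the reactant at its lowest located minimum. In the gas phase the barrier is 35.7 kcal/mol for the methoxymethyl member and 33.2 kcal/mol for the isopropoxy member; between the two lies a gap of 2.5 kcal/mol, the isopropoxy member being the lower. In a conductor-like polarizable continuum model of toluene the calculation gives 34.9 kcal/mol for the methoxymethyl member and 32.7 kcal/mol for the isopropoxy member: the isopropoxy member has the lower barrier, by 2.2 kcal/mol. With the change of medium the methoxymethyl member's barrier moves by -0.8 kcal/mol and the isopropoxy member's by -0.5 kcal/mol; the isopropoxy member's barrier less the methoxymethyl member's makes a gap of -2.5 kcal/mol before the change and of -2.2 kcal/mol after, a move of 0.3 kcal/mol. Taking the counted pairs of the class together, 238 pairs of 183 reactions, a barrier's move has a median size of 0.8 kcal/mol, a gap's move one of 0.1 kcal/mol, and eight of ten gaps move by no more than 0.3 kcal/mol; of the 100 pairs with a called gap in the gas phase the order is the same in the conductor-like model of toluene for 91, the other way round for none and too close to call for 9; this pair is one of those counted. Turning to a further pair of the class, the gap in the conductor-like model of toluene is estimated as the gap in the gas phase, plus or minus 0.3 kcal/mol in eight cases of ten; a single barrier is another matter: its median move, 0.8 kcal/mol, is at least twice the gap's, 0.1 kcal/mol; these numbers are on the change of medium alone, not on how true the continuum model is. This pair's gap moves by 0.3 kcal/mol, within the allowance of 0.3 kcal/mol; and the order stands: the lower barrier is the isopropoxy member's in the gas phase and in the conductor-like model of toluene.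

How often such an estimate holds was counted on some computed cases of the class; for further cases it may hold less often.

The gas-phase barriers are better taken from ωB97M-V/def2-TZVP, which on the same geometries gives 27.9 kcal/mol for the methoxymethyl member and 27.4 kcal/mol for the isopropoxy member. By those values the two barriers are too close to rank. In toluene, by the same solvent shifts as above, they become 27.1 kcal/mol for the methoxymethyl member and 26.9 kcal/mol for the isopropoxy member, so there the two barriers are too close to rank.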